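In `CC(C)=[N+:5]([O-:7])[C@@H:1](C)O>>CC(C)=[N:5][O:7][CH:1](C)O`, the bond to make is C1-O7 and the bond to break is C1-N5. Sorted by what happens to the bonds, this step stands with steps that start from one molecule, from a public data set, recomputed alike, in which likewise a carbon-oxygen bond forms and a carbon-nitrogen bond breaks. The sorting looks at the changing bonds and at which of them share an atom, at nothing beyond in the molecule; the members hold up to 10 non-hydrogen atoms. The reactant is a nitrone. N5 carries a formal positive charge, and O7, joined to it by a single bond, carries a formal negative charge. N5 also has a double bond to a carbon bearing two methyl groups and a single bond to C1. C1 has four substituents: N5, a methyl group, a hydroxyl group and a hydrogen. It is drawn with a defined configuration, which makes it a stereocentre. In the reactant, O7 has no bond to carbon and N5 is its sole neighbour. N5 and O7 are direct neighbours, so C1 passes from one end of that pair to the other, with no third atom between them. Neither side of the reaction contains a ring, and the two molecules have the same composition. In the product, C1 is bound to O7, which now has two single bonds and no charge. N5 has no charge either, and C1 is drawn with no configuration marked. Gas phase, electronic energies, barriers from the minimum at the reactant end of the path; the geometries come from B3LYP-D3(BJ)/def2-SVP. At B3LYP/def2-SVP this step's barrier is 54.6 kcal/mol, at B3LYP-D3(BJ)/def2-SVP 55.7 kcal/mol: a move by +1.1 kcal/mol. Its class, 145 steps computed alike, has a median of +0.8 kcal/mol for that change, with eight of ten from +0.2 kcal/mol to +1.2 kcal/mol: this step lies inside that span. For a next step of this class computed alike, add the class's median to its barrier at B3LYP/def2-SVP and allow 0.6 kcal/mol either way for the barrier at B3LYP-D3(BJ)/def2-SVP: the sum lay that near in eight of ten or more of the steps counted. With nothing added this step's barrier at B3LYP/def2-SVP lies 1.1 kcal/mol from the one at B3LYP-D3(BJ)/def2-SVP; the class's median brings it to 55.4 kcal/mol, which is 0.3 kcal/mol off: within the allowance. This step belongs to the 145 steps counted.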